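`[Rh+2:4]<-1<-2<-3<-4(<-[n:2]5c(-c6cnn(C)[cH:3]6)c(ncc5N5CCN(C(C6CC6)=O)[C@H](C)C5)C#N)([O:5]C(C)=[O:6])<-[cH]5[cH]4[cH]3[cH-]1[cH]25`

We begin with the organic partner, a pyrazine ring held on Rh4 through N2. On the carbon beside N2 sits a pyrazole with a methyl on a ring nitrogen, and C3 of that pyrazole carries H3. The other carbon beside N2 carries a piperazine, whose far nitrogen bears a cyclopropyl carbonyl group and whose neighbouring ring carbon bears a methyl, and a nitrile sits on the pyrazine too. Here is the whole step on the board: `[Rh+2:4]<-1<-2<-3<-4(<-[n:2]5c(-c6cnn(C)[cH:3]6)c(ncc5N5CCN(C(C6CC6)=O)[C@H](C)C5)C#N)([O:5]C(C)=[O:6])<-[cH]5[cH]4[cH]3[cH-]1[cH]25>>[Rh+2:4]<-1<-2<-3<-45(<-[cH]6[cH]4[cH-]3[cH]2[cH]61)(<-[n:2]1c(N2CCN(C(=O)C3CC3)[C@@H](C2)C)cnc(C#N)c1-c1cnn([c:3]15)C)<-[O:5]=C(C)[OH:6]`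

The energies and structures stem from OrbMol v2, which is a neural network potential. An arrow in the drawing shows a ligand atom that lends electrons to the metal, and neighbouring carbons with arrows are held side-on as one unit. The ligands on Rh4 at the start include cyclopentadienyl and acetate. The acetate holds the metal through O5, and O6 is its other oxygen. What happens here is a carbon-hydrogen cleavage at rhodium in which a bound carboxylate takes the hydrogen. In the drawing Rh4-C3 and H3-O6 form while C3-H3 breaks. A new ring then runs through Rh4, N2, the pyrazine carbon, the pyrazole carbon and C3, and the acetate ends as acetic acid, still on Rh4 through O5.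

The drawing leaves us some questions. What charge does the whole complex carry? How far does C3 sit from Rh4 as the step begins? Does H3 travel in a straight line from C3 to O6? Does O5 keep its hold on the metal? From which form do we count the barrier?

The complex is a cation with one charge, taken without a counterion. We take the new metal-carbon contact first. In the reactant form Rh4-C3 is 2.70 Å, at the transition state 2.18 Å, in the product form 1.99 Å. Now we follow the hydrogen on its way across. In the reactant form C3-H3 is 1.07 Å, at the transition state 1.22 Å. H3-O6 goes from 1.40 Å at the saddle to 0.98 Å in the product form. The angle C3-H3-O6 measures 178° in the transition structure. We turn to the acetate and the new ring. Rh4-O5 goes from 2.04 Å through 2.08 Å in the transition structure to 2.14 Å. The angle N2-Rh4-C3 is 80° at the saddle and 79° in the product form. The angle O5-Rh4-C3 is 92° in the transition state.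

On to the energies. OrbMol v2 aims to copy ωB97M-V/def2-TZVPD, and a small network trained at this level on like steps corrected its electronic energies. Zero-point energy is left out of the electronic energies, while a hydrogen moves in this step. Counting starts at the first minimum, with gas-phase electronic energy. We read off a barrier that comes to 11.5 kcal/mol. The barrier rests on one starting conformer. The barrier starts from the form with a free carboxylate arm, not from the chelate. The end lies 12.4 kcal/mol below the start, and that leaves 23.9 kcal/mol for the reverse step.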